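`CC(C)(C)[C:5](=O)[O:2]/[CH:1]=[CH:4]\[C:8](C)=[O:9]>>CC(C)(C)[C:5](=O)[O:9]/[C:8](C)=[CH:4]\[CH:1]=[O:2]`

`CC(=O)c1ccc([C:5](=O)[O:2]/[CH:1]=[CH:4]\[C:8](C)=[O:9])cc1>>CC(=O)c1ccc([C:5](=O)[O:9]/[C:8](C)=[CH:4]\[CH:1]=[O:2])cc1`

Each of the two reactions drawn here, read from left to right, is a 1,5-shift of an acyl group between the two oxygens of an enol ester of a 1,3-dicarbonyl compound.

Same in the tert-butyl member and the 4-acetylphenyl member: a chain of O2, C1, C4, C8 and O9, with a methyl group on C8, one hydrogen each on C1 and C4, and an acyl carbon C5 that carries its own carbonyl oxygen and is bonded to O2. Each reactant is an enol ester. C4-C1 is drawn double, O2 is the enol oxygen on C1, and C8 with O9 is a ketone carbonyl on C4. O2 and C8 stand cis across that double bond.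

In both reactions O9-C5 forms and O2-C5 breaks, so the acyl group passes from O2 to O9. As drawn, C1-O2 rises to a double bond, O9-C8 drops to a single bond, C8-C4 rises to a double bond and C4-C1 drops to a single bond.

The one change is the group on C5, which sits directly on the atom where those two bonds form and break. In the tert-butyl member it is a quaternary carbon with three methyl groups, bonded to C5. In the 4-acetylphenyl member it is a benzene ring bonded to C5 through one ring carbon, with an acetyl group on the ring carbon opposite.

Each product is again an enol ester, now on the ketone end: O9 is the enol oxygen on C8, C8 still bears its methyl group, and C1 with O2 is an aldehyde carbonyl on C4. O9 and C1 stand cis across the new double bond.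

Each structure is the one optimised at B3LYP-D3(BJ)/def2-SVP, whatever the level of its energy; for either member a barrier is the height above the reactant at its lowest located minimum; a gap is called only where it is larger than 1.0 kcal/mol; the kind of energy and the medium stay the same throughout: electronic energy, in the gas phase.

The tert-butyl member's barrier stands at 13.9 kcal/mol and the 4-acetylphenyl member's at 18.9 kcal/mol at B3LYP-D3(BJ)/def2-SVP; between the two lies a gap of 5.0 kcal/mol, the tert-butyl member being the lower.

For the tert-butyl member the barrier at ωB97M-V/def2-TZVP is 16.7 kcal/mol, for the 4-acetylphenyl member it is 20.0 kcal/mol: the tert-butyl member has the lower barrier, by 3.3 kcal/mol.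

Between B3LYP-D3(BJ)/def2-SVP and ωB97M-V/def2-TZVP the two barriers move by +2.8 kcal/mol (the tert-butyl member) and +1.1 kcal/mol (the 4-acetylphenyl member): the gap (the 4-acetylphenyl member's barrier less the tert-butyl member's) goes from +5.0 kcal/mol to +3.3 kcal/mol and so moves by 1.7 kcal/mol.

Among 311 counted pairs that 235 reactions of the class form, barriers move by 1.9 kcal/mol in the median, gaps by 0.4 kcal/mol, each taken without its sign; in eight of ten pairs the gap moves by 0.8 kcal/mol at most; the order that is called at B3LYP-D3(BJ)/def2-SVP, in 175 pairs, stands at ωB97M-V/def2-TZVP in 146, is turned round in none and is too close to call in 29; the count takes in this pair too.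

When a further pair of the class is taken up, the gap at ωB97M-V/def2-TZVP is estimated as the gap at B3LYP-D3(BJ)/def2-SVP, plus or minus 0.8 kcal/mol in eight cases of ten; against a gap's 0.4 kcal/mol, a barrier's own median move is 1.9 kcal/mol: twice as much or more; what is counted is what the change of level does to a pair's gap, not the error of either level.

This pair's gap moves by 1.7 kcal/mol, beyond the allowance of 0.8 kcal/mol; the tert-butyl member has the lower barrier at B3LYP-D3(BJ)/def2-SVP and at ωB97M-V/def2-TZVP alike: the order holds.

How often such an estimate holds was counted on some computed cases of the class; for further cases it may hold less often.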